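On seeing `C[C:9]1=[N+:8]([O-:7])CCC1.COC[C:4]#[C:1]C>>COC[C:4]1=[C:1](C)[C@:9]2(C)CCC[N:8]2[O:7]1`, the forecaster thought that neither molecule was strongly activated. As drawn, from left to right, this step is a 1,3-dipolar cycloaddition of a nitrone to an alkyne. Partner A is `C[C:9]1=[N+:8]([O-:7])CCC1`, which bears O7, N8 and C9, and partner B is `C[C:1]#[C:4]COC`, which bears C1 and C4.

Reading the drawing for myself: C9 is bonded to N8, to a methyl group and to a ring methylene. N8 carries the formal plus charge, and O7, bonded to N8, carries the formal minus. The ring of partner A has five atoms. On the triple bond, C1 carries a methyl group and C4 a methoxymethyl group. Two bonds form, C9-C1 and O7-C4, and they close a new five-membered ring of O7, N8, C9, C1 and C4, fused to the old ring along C9-N8. C9-N8 drops to a single bond. C1-C4 is drawn triple in partner B and double in the product. C9 ends up bonded to three carbons and N8.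

Now the forecast, kept apart from the results. The forecaster expected the barrier to be set mainly by distortion of the alkyne and the nitrone. It reasoned that the alkyne would have to bend out of linearity to meet the nitrone. The forecaster argued that substituents on both alkyne carbons would add cost at both ends. It pictured the methyl on C9 and the methyl on C1 getting in each other's way at the forming carbon-carbon bond, and it expected that contact to add further cost. From those costs the forecaster inferred its number for the barrier above the complex. The forecaster expected C9-C1 to be the longer forming bond at the saddle point, because of that methyl contact and the shorter natural reach of oxygen. With both bonds still long and the alkyne only partly bent, the forecaster concluded that the transition state would be central.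

Now to the calculation. The path has a single stage. For the energies, unless something else is named, an energy here is a free energy (harmonic, 1 M) at ωB97M-V/def2-TZVP on geometries from B3LYP-D3(BJ)/def2-SVP in the gas phase and a barrier is counted from the complex of the two partners. The split into distortion and interaction goes like this: the 16.4 kcal/mol of electronic energy to distort partner A, the 12.9 kcal/mol of electronic energy to distort partner B and the electronic interaction energy of -19.5 kcal/mol between them add up to the barrier of 9.8 kcal/mol in electronic energy above the separated molecules at B3LYP-D3(BJ)/def2-SVP in the gas phase. Between the two partners, the electronic distortion energy of partner B at B3LYP-D3(BJ)/def2-SVP in the gas phase, 12.9 kcal/mol, is smaller than that of partner A, 16.4 kcal/mol. The step itself needs a barrier of 25.0 kcal/mol at ωB97M-V/def2-TZVP//B3LYP-D3(BJ)/def2-SVP in the gas phase, in free energy (harmonic, 1 M), above the complex of the two partners. The blind forecast of 27.0 kcal/mol for the barrier in free energy (harmonic, 1 M) above the complex of the two partners at ωB97M-V/def2-TZVP//B3LYP-D3(BJ)/def2-SVP in the gas phase turned out 2.0 kcal/mol too high, which counts as a hit. For the whole step the balance is a reaction energy of -32.4 kcal/mol at ωB97M-V/def2-TZVP//B3LYP-D3(BJ)/def2-SVP in the gas phase, in free energy (harmonic, 1 M), between the minima at the two ends of the path.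

On to geometry. The optimised saddle point has C9-C1 measuring 2.19 Å at the transition state. The forecast of 2.25 Å for C9-C1 turned out 0.06 Å too long, which counts as a hit. The carbon-oxygen contact in that structure is O7-C4 measuring 2.08 Å. The forecast of 2.10 Å for O7-C4 turned out 0.02 Å too long, which counts as a hit. For scale, the path ends with C9-C1 measuring 1.52 Å at the product end of the path and O7-C4 measuring 1.36 Å.

Orbitals, for the record: the calculation places the HOMO of partner A at -5.5 eV at B3LYP-D3(BJ)/def2-SVP and the LUMO of partner A at -0.2 eV at B3LYP-D3(BJ)/def2-SVP. For the alkyne side it places the HOMO of partner B at -7.0 eV at B3LYP-D3(BJ)/def2-SVP and the LUMO of partner B at 0.8 eV at B3LYP-D3(BJ)/def2-SVP. The gap from the HOMO of partner B to the LUMO of partner A at B3LYP-D3(BJ)/def2-SVP, 6.7 eV, is larger than the gap from the HOMO of partner A to the LUMO of partner B at B3LYP-D3(BJ)/def2-SVP, 6.3 eV.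

Next, electrons. By bond order is meant the Wiberg bond order in the IAO basis, by charge the IAO charge, at B3LYP-D3(BJ)/def2-SVP. The oxygen terminus carries a charge of -0.54 e on O7 at the reactant end of the path and then a charge of -0.43 e on O7 at the transition state. The carbon terminus carries a charge of 0.06 e on C9 at the reactant end of the path and then a charge of 0.12 e on C9 at the transition state. Overall, partner A has given up 0.05 e of charge at the transition state, and partner B has taken up 0.05 e of charge at the transition state.

Last, the bonds themselves. The saddle point has a bond order of 0.34 for C9-C1 at the transition state and a bond order of 0.32 for O7-C4. The bonds of the old framework stand at a bond order of 1.32 for C9-N8, a bond order of 2.39 for C1-C4 and a bond order of 1.22 for N8-O7. In terms of progress, C9-C1 has made 34% of its change in bond order, and O7-C4 has made 31% of its change in bond order. On average the two forming bonds stand at 32% of their change in bond order. On the look of the transition state: the blind forecast that the transition state would be central does not hold: the saddle point is early.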